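In `CC(=O)[C@H:3](C)[CH2:8][O:1][CH:5]=[O:7]>>CC(=O)[C:3](C)=[CH2:8].[O:1]=[CH:5][OH:7]` H3-O7 has to form, while H3-C3 and C8-O1 have to break, and the reacting atoms form a ring of six atoms at the transition state. This is the acetyl member. The 4-nitrophenyl member, `C[C@H:3]([CH2:8][O:1][CH:5]=[O:7])c1ccc([N+](=O)[O-])cc1`, carries a 4-nitrophenyl group on C3 where the acetyl member carries its acetyl group, and nothing else in the molecule is changed. H3-C3 breaks at C3, and C3-C8 rises to a double bond (while O1-C5 also rises to a double bond and C5-O7 drops to a single bond), so the varied group stands directly on a reacting atom.

A careful reader needs three things before accepting any account of that group. What does the change do to the barrier? Which bonds differ at the transition state? Does the step end in a different place?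

Energies need a convention: what follows is electronic energy at ωB97M-V/def2-TZVP on geometries from B3LYP-D3(BJ)/def2-SVP in the gas phase, with each barrier counted from the reactant at its lowest located minimum, wherever nothing else is named. How high, then, is each barrier? In the calculation, from the 4-nitrophenyl member to the acetyl member the barrier in electronic energy above the reactant at its lowest located minimum at ωB97M-V/def2-TZVP//B3LYP-D3(BJ)/def2-SVP in the gas phase goes down by 4.7 kcal/mol, from 51.0 kcal/mol to 46.3 kcal/mol. Beside it stands a second computed comparison: the barrier in electronic energy above the reactant at its lowest located minimum at B3LYP-D3(BJ)/def2-SVP in the gas phase for the 4-nitrophenyl member, 45.9 kcal/mol, is higher than that for the acetyl member, 41.7 kcal/mol.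

To learn what differs at the transition state, the bonds have to be taken one at a time, and that needs a measure: the bond orders are of Wiberg's kind, in the IAO basis, at B3LYP-D3(BJ)/def2-SVP. H3 departs from C3, the atom with the varied group, and ends on O7. How far has H3-O7 come? The share of its change in bond order that H3-O7 has made at the transition state of the acetyl member, 63%, is larger than that at the transition state of the 4-nitrophenyl member, 51%. And C8-O1, the bond on the neighbour of C3? C8-O1 has made 51% of its change in bond order at the transition state of the 4-nitrophenyl member, and C8-O1 has made 46% of its change in bond order at the transition state of the acetyl member.

How do the bonds stand against one another inside each member? H3-O7 and C8-O1 are about equally far along at the transition state of the 4-nitrophenyl member. At the transition state of the acetyl member, H3-O7 is further along than C8-O1. On H3-C3 the calculation adds that H3-C3 and H3-O7 are about equally far along at the transition state of the acetyl member, and that H3-C3 is further along than C8-O1 at the transition state of the acetyl member.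

What of H3-C3 across the pair, and of the three bonds on average? The two members are about the same in the mean share of their change in bond order that the three forming and breaking bonds have made and the share of its change in bond order that H3-C3 has made, all at the transition state. Where on the path does the saddle point stand? The transition state is central in both members. How evenly do the bonds change? The synchronicity at the transition state of the 4-nitrophenyl member, 0.96, is larger than that at the transition state of the acetyl member, 0.90. And where does the step end? In the calculation, the reaction energy in electronic energy between the separate, relaxed molecules of the two sides at ωB97M-V/def2-TZVP//B3LYP-D3(BJ)/def2-SVP in the gas phase for the 4-nitrophenyl member, 14.8 kcal/mol, and that for the acetyl member, 14.1 kcal/mol, are about the same.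

Does the share of H3-O7 go along with the barrier in this pair?

In this pair the lower barrier in electronic energy above the reactant at its lowest located minimum at ωB97M-V/def2-TZVP//B3LYP-D3(BJ)/def2-SVP in the gas phase goes with the larger share of its change in bond order that H3-O7 has made at the transition state.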